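`CS(=O)(=O)[C:2]([CH:6]=[CH2:9])=[CH2:5].C1CC([CH:7]=[O:3])C1`

Let me read the structures first. The diene carries a methylsulfonyl group on C2, the inner carbon next to the methylene end C5. C6 is bonded to C2 and carries the other methylene end, C9. The aldehyde has its carbon C7 joined to a cyclobutyl ring, and its oxygen is O3. The whole change is `CS(=O)(=O)[C:2]([CH:6]=[CH2:9])=[CH2:5].C1CC([CH:7]=[O:3])C1>>CS(=O)(=O)[C:2]1=[CH:6][CH2:9][O:3][C@@H:7](C2CCC2)[CH2:5]1`. The step drawn here, read from left to right, is a hetero-Diels-Alder reaction of a diene with a heterodienophile.

I commit to the bonds now. C5-C7 forms. C9-O3 forms. C7-O3 drops to a single bond. C5-C2 drops to a single bond, C6-C9 drops to a single bond, and C2-C6 rises to a double bond. So a ring of six atoms closes: C2, C6, C9, O3, C7, C5.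

How high is the climb? The forecaster reasoned that an unactivated aldehyde is a poor partner. It thought the carbonyl pi bond strong and the orbital match with the diene modest. It expected no help from a catalyst or acid. It expected a barrier above that of an ordinary all-carbon case with an activated alkene.

And the energy of the step? The forecaster reasoned that two pi bonds are traded for two sigma bonds in a ring. It assumed the surviving alkene would stay conjugated with the sulfonyl group. It concluded that the step should be clearly downhill and that it should be less so than all-carbon counterparts.

Now the numbers. Unless the sentence names something else, read every energy as electronic energy at ωB97M-V/def2-TZVP on geometries from B3LYP-D3(BJ)/def2-SVP in the gas phase and every barrier as measured from the separated molecules. The path computed for this step runs through the exo saddle point. The calculation gives a barrier that comes to 24.8 kcal/mol above the separated molecules, in electronic energy at ωB97M-V/def2-TZVP//B3LYP-D3(BJ)/def2-SVP in the gas phase. Concerning the height, the blind forecast of 27.0 kcal/mol for the barrier in electronic energy above the separated molecules at ωB97M-V/def2-TZVP//B3LYP-D3(BJ)/def2-SVP in the gas phase came out 2.2 kcal/mol too high.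

Next I ask where the count starts. The two partners can also meet in a complex before they react. From that complex, the same saddle point stands at a barrier that comes to 31.7 kcal/mol above the complex of the two partners, in electronic energy at ωB97M-V/def2-TZVP//B3LYP-D3(BJ)/def2-SVP in the gas phase.

Then I keep the structures and change the method. Level after level on the same structures (the saddle point and the minima on both sides, from B3LYP-D3(BJ)/def2-SVP), the barrier in electronic energy above the separated molecules in the gas phase reads 19.6 kcal/mol at B3LYP-D3(BJ)/def2-SVP, 23.7 kcal/mol at M06-2X/6-311+G(d,p), 25.7 kcal/mol at ωB97X-D/def2-TZVP and 24.8 kcal/mol at ωB97M-V/def2-TZVP. I check the shifts one by one. In electronic energy in the gas phase, the change from B3LYP-D3(BJ)/def2-SVP to M06-2X/6-311+G(d,p)//B3LYP-D3(BJ)/def2-SVP raises the barrier, counted from the separated molecules, by 4.1 kcal/mol. Likewise, in electronic energy in the gas phase, the change from B3LYP-D3(BJ)/def2-SVP to ωB97X-D/def2-TZVP//B3LYP-D3(BJ)/def2-SVP raises the barrier, counted from the separated molecules, by 6.1 kcal/mol.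

Last, I look at where the step leads. The path shows a reaction energy that comes to -20.8 kcal/mol between the minima at the two ends of the path, in electronic energy at B3LYP-D3(BJ)/def2-SVP in the gas phase. The same path has a reaction energy that comes to -24.8 kcal/mol between the minima at the two ends of the path, in electronic energy at ωB97M-V/def2-TZVP//B3LYP-D3(BJ)/def2-SVP in the gas phase. The step also has a reaction energy that comes to -32.5 kcal/mol between the separate, relaxed molecules of the two sides, in electronic energy at ωB97M-V/def2-TZVP//B3LYP-D3(BJ)/def2-SVP in the gas phase. The blind forecast of -21.0 kcal/mol for the reaction energy in electronic energy between the separate, relaxed molecules of the two sides at ωB97M-V/def2-TZVP//B3LYP-D3(BJ)/def2-SVP in the gas phase came out 11.5 kcal/mol too high.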